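In `C[c:1]1[n:4][n:11][cH:9][n:10][n:6]1.c1cncc([C:2]#[CH:8])c1>>C[C@@:1]12[N:4]=[N:11][C@@H:9]([N:10]=[N:6]1)[C:2](c1cccnc1)=[CH:8]2` the bonds to make are C1-C8 and C9-C2, and what has to break is multiple-bond character in the nitrogen ring and at the alkyne, with every drawn link there staying a link.

As drawn, from left to right, this step is a Diels-Alder reaction of an azine with an alkyne.

The azine is `C[c:1]1[n:4][n:11][cH:9][n:10][n:6]1`, a tetrazine: a six-membered ring of two carbons and four nitrogens. Going round it, the atoms run C1, N4, N11, C9, N10, N6. C1 carries a methyl group and C9 a hydrogen. The alkyne is `[CH:8]#[C:2]c1cccnc1`, a pyridine with an ethynyl group on a ring carbon one atom removed from the ring nitrogen. Its inner alkyne carbon, C2, carries the pyridine ring, and its terminal carbon, C8, carries a hydrogen.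

The pairing as drawn is specific: C1, with the methyl group, bonds to C8, the alkyne end with a hydrogen, while C9, with its hydrogen, bonds to C2, the alkyne carbon with the pyridine ring. C1-N4, C1-N6, N11-C9 and N10-C9 each drop to a single bond. N4-N11 and N6-N10 each rise to a double bond. C8-C2, a triple bond in the alkyne, is a double bond in the product.

The product is `C[C@:1]12[CH:8]=[C:2](c3cccnc3)[C@H:9]([N:10]=[N:6]1)[N:11]=[N:4]2`, a bicyclic molecule. C1 and C9 are its bridgeheads, and three two-atom bridges join them: N4-N11, N6-N10 and C8-C2. C1 now has the methyl group, N4, N6 and C8 as neighbours; C9 has its hydrogen, N10, N11 and C2.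

Both levels are run on one set of geometries, from B3LYP-D3(BJ)/def2-SVP; the comparison is of electronic energies in the gas phase; reaction energies are differences between the separate, relaxed molecules of the two sides.

For this step the calculation gives a reaction energy of -30.8 kcal/mol at B3LYP/def2-SVP and of -39.6 kcal/mol at B3LYP-D3(BJ)/def2-SVP: the reaction energy shifts by -8.8 kcal/mol.

Among the 182 steps counted for this class, shifts run from -11.0 kcal/mol to -6.9 kcal/mol in eight cases of ten, with a median of -8.8 kcal/mol; this step, one of those counted, lies inside that span.

With a further step of this class in hand, take 8.8 kcal/mol off the value at B3LYP/def2-SVP, and the result estimates that step's reaction energy at B3LYP-D3(BJ)/def2-SVP, give or take 2.2 kcal/mol, that span's farthest reach from its median; the margin is on the shift between the two levels alone, not on how accurate either level is.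

Worked on this step, -30.8 kcal/mol less 8.8 kcal/mol makes -39.6 kcal/mol: the value at B3LYP-D3(BJ)/def2-SVP, to the tenth; the rule aside, 8.8 kcal/mol separates the value at B3LYP/def2-SVP from the value at B3LYP-D3(BJ)/def2-SVP.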